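`C/[N:7]=[C:3](\O)[CH2:5][C:2](N)=O`

C2-N7 forms and C5-C2 breaks: these are the two bonds on which the step turns. In `C/[N:7]=[C:3](\O)[CH2:5][C:2](N)=O` the carbon C2 of the primary amide group hangs on the methylene carbon C5, and C5 is joined to C3, which carries the hydroxyl group and a double bond to N7. In `C[N:7]([C:2](N)=O)[C:3](O)=[CH2:5]` the same amide carbon sits on N7.

What happens to the bonds in between? As drawn, C5-C3 rises to a double bond and C3-N7 drops to a single bond. The amide group thus travels from one end of the three-atom chain C5, C3, N7 to the other end.

What shape does the saddle point have? The reacting atoms C2, C5, C3 and N7 form a ring of four atoms there.

Where were the structures found? The saddle point and the minima on both sides of it were optimised at B3LYP-D3(BJ)/def2-SVP in the gas phase, and every other level is a single point on these geometries.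

How are the energies counted? Throughout, barriers are counted from the minimum at the reactant end of the path; unless something else is named they are given in electronic energy, in the gas phase, at B3LYP-D3(BJ)/def2-SVP.

How high is the barrier at the geometry's own level, and what do the other two levels make of it? According to the calculation, the barrier in electronic energy above the minimum at the reactant end of the path in the gas phase, always with the saddle point and the minima on both sides as optimised at B3LYP-D3(BJ)/def2-SVP, comes to 55.4 kcal/mol at B3LYP-D3(BJ)/def2-SVP, 55.7 kcal/mol at B3LYP/def2-SVP and 55.1 kcal/mol at M06-2X/def2-TZVP.

What does the step cost or give back from one minimum to the other? The optimisation level yields a reaction energy of 5.2 kcal/mol in electronic energy between the minima at the two ends of the path at B3LYP-D3(BJ)/def2-SVP in the gas phase. The same level stripped of its dispersion term has a reaction energy of 6.2 kcal/mol in electronic energy between the minima at the two ends of the path at B3LYP/def2-SVP//B3LYP-D3(BJ)/def2-SVP in the gas phase. The third level arrives at a reaction energy of 4.8 kcal/mol in electronic energy between the minima at the two ends of the path at M06-2X/def2-TZVP//B3LYP-D3(BJ)/def2-SVP in the gas phase.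

How far does each barrier stand from that of the optimisation level? For the first of the single points, going from B3LYP-D3(BJ)/def2-SVP to B3LYP/def2-SVP//B3LYP-D3(BJ)/def2-SVP, in electronic energy in the gas phase, moves the barrier, counted from the minimum at the reactant end of the path, by 0.3 kcal/mol, which counts as about the same. For the second, going from B3LYP-D3(BJ)/def2-SVP to M06-2X/def2-TZVP//B3LYP-D3(BJ)/def2-SVP, in electronic energy in the gas phase, moves the barrier, counted from the minimum at the reactant end of the path, by 0.3 kcal/mol, which counts as about the same.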